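`O=[c:7]1[o:8][c:3](-c2cccc(-c3ccc(Br)cc3)c2)[n:9][s:6]1`

An aryl group sits on C3 and an exocyclic carbonyl oxygen on C7 in the reactant of this step: `O=[c:7]1[o:8][c:3](-c2cccc(-c3ccc(Br)cc3)c2)[n:9][s:6]1>>O=[C:7]=[O:8].Brc1ccc(-c2cccc([C:3]#[N+:9][S-:6])c2)cc1`. As drawn, from left to right, this step is a loss of carbon dioxide from a 1,3,4-oxathiazol-2-one to a nitrile sulfide. The reactant `O=[c:7]1[o:8][c:3](-c2cccc(-c3ccc(Br)cc3)c2)[n:9][s:6]1` is one molecule, built on a five-membered ring of two carbons, one oxygen, one nitrogen and one sulfur. The aryl group is a phenyl ring that carries a para-bromophenyl group in the position meta to its link with the five-membered ring. As drawn, the reactant has no formal charges. On the product side stand two molecules, carbon dioxide `O=[C:7]=[O:8]` and the nitrile sulfide `[S-:6][N+:9]#[C:3]c1cccc(-c2ccc(Br)cc2)c1`. Two bonds of the ring break: C3-O8 and S6-C7. No pair of atoms is bonded on the product side that was unbonded in the reactant. The break at these two bonds divides the ring into a fragment of two atoms, C7 and O8, and a fragment of three atoms, C3, N9 and S6. In the carbon dioxide, C7 carries O8 and the former carbonyl oxygen, and C7-O8, a single bond in the ring, rises to a double bond. In the nitrile sulfide, the ring has given way to an open chain that ends in S6. C3-N9 is drawn double in the ring and triple in this product. N9 bears a formal positive charge and S6 a formal negative charge, and the two cancel in the neutral molecule. Each reaction energy is the difference between the separate, relaxed molecules of the two sides: what the product side has, less what the reactant side has; the level is B3LYP-D3(BJ)/def2-SVP in the gas phase, for geometries and harmonic frequencies too; the class is one in which one molecule becomes two; free energies are for ideal gases at 298.15 K, each species at 1 atm. This step's reaction energy: 14.8 kcal/mol in electronic energy, 0.7 kcal/mol in free energy; the correction is -14.1 kcal/mol. By itself the entropy term is -12.8 kcal/mol: each of the two products has translation and rotation of its own, where the one reactant had a single share; zero-point energy and thermal enthalpy make up the other -1.3 kcal/mol of the correction. Taking every class together, over 8,144 computed steps in which one molecule becomes two, none larger than 24 non-hydrogen atoms, the corrections have their median at -15.1 kcal/mol; -17.1 kcal/mol to -13.3 kcal/mol holds four in five; where no class is known, take 15.1 kcal/mol off the electronic reaction energy and keep a margin of 2.0 kcal/mol. That margin comes from the steps counted, most of which lose a small molecule, and does not hold for every class: many steps that split a molecule take off about 18 kcal/mol. In this class by itself 261 steps are counted: a median correction of -14.0 kcal/mol, with four in five from -14.4 kcal/mol to -13.8 kcal/mol; this step lies inside that range. The class's rule gives a further step's reaction energy in free energy as its electronic reaction energy less 14.0 kcal/mol, give or take 0.4 kcal/mol, as far as that range reaches from the median; neither margin says how accurate a reaction energy is at this level: each measures the spread of the correction. For this step the count of molecules alone leads to -0.3 kcal/mol, the calculation to 0.7 kcal/mol: a gap of 1.0 kcal/mol, inside the count's margin of 2.0 kcal/mol. The class's rule on this step: 14.8 kcal/mol less 14.0 kcal/mol gives 0.8 kcal/mol, 0.1 kcal/mol from the computed 0.7 kcal/mol, inside the class's margin of 0.4 kcal/mol; on this step the class's rule is the closer of the two.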